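Both reactions share the same reacting skeleton and the same drawn change, given here for the 3-pyridyl member: `C[C:7]([CH-:1][N+:6](c1cccnc1)=[CH2:2])=[C:8](C)[CH3:3]>>C/[C:7](=[CH:1]/[N:6](c1cccnc1)[CH3:2])[C:8](C)=[CH2:3]`. In each, H3 leaves C3, a methyl carbon on C8, and arrives at C2, the methylene carbon on the formally cationic N6. H3-C3 breaks and H3-C2 forms in the same step. As drawn, C3-C8 and C7-C1 rise to double bonds, while C8-C7 and N6-C2 drop to single bonds.

Only one group differs, the one on N6: 3-pyridyl in `[CH2:2]=[N+:6]([CH-:1][C:7](C)=[C:8](C)[CH3:3])c1cccnc1`, ethyl in `[CH2:2]=[N+:6]([CH-:1][C:7](C)=[C:8](C)[CH3:3])CC`. No bond to N6 forms or breaks as drawn, and N6 is the direct neighbour of C2, the atom that gains H3. The change therefore stands next to a reacting atom, and several atoms away from C3. What does it do to the barrier? Does H3-C2, the bond beside the change, stand at the same distance in the two transition states? And does H3-C3, at the other end of the shift, respond at all?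

For all energies below, the level is ωB97M-V/def2-TZVP//B3LYP-D3(BJ)/def2-SVP in the gas phase, the energies are given in electronic energy and a barrier is counted from the reactant at its lowest located minimum, unless something else is named. On the barrier itself, going from the 3-pyridyl member to the ethyl member raises the barrier in electronic energy above the reactant at its lowest located minimum at ωB97M-V/def2-TZVP//B3LYP-D3(BJ)/def2-SVP in the gas phase by 1.3 kcal/mol, from 5.6 kcal/mol to 6.9 kcal/mol.

Now the transition states, bond by bond. Beginning at C2, the calculation finds that H3-C2 at the transition state of the ethyl member, 1.53 Å, is shorter than that bond at the transition state of the 3-pyridyl member, 1.59 Å. At C3, H3-C3 at the transition state of the ethyl member, 1.27 Å, is longer than that bond at the transition state of the 3-pyridyl member, 1.23 Å. Within each structure, H3-C3 at the transition state of the 3-pyridyl member, 1.23 Å, is shorter than H3-C2, 1.59 Å, and H3-C2 at the transition state of the ethyl member, 1.53 Å, is longer than H3-C3, 1.27 Å.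

Distances alone leave open how far each bond has changed, and here by bond order is meant the Wiberg bond order in the IAO basis, at B3LYP-D3(BJ)/def2-SVP. For the 3-pyridyl member, H3-C3 and H3-C2 are about equally far along at the transition state of the 3-pyridyl member. For the ethyl member, H3-C3 and H3-C2 are about equally far along at the transition state of the ethyl member. How far have the two bonds come on average? In the computed structures, the mean share of their change in bond order that the two forming and breaking bonds have made at the transition state of the 3-pyridyl member, 28%, is smaller than that at the transition state of the ethyl member, 34%. As for how evenly they change, the synchronicity at the transition state of the 3-pyridyl member, 0.97, and that at the transition state of the ethyl member, 0.98, are about the same. On position along the path, the transition state is early in both members.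

Where does the step end? For the two products, the reaction energy in electronic energy between the reactant and the product, each at its lowest located minimum at ωB97M-V/def2-TZVP//B3LYP-D3(BJ)/def2-SVP in the gas phase for the ethyl member, -25.6 kcal/mol, is higher than that for the 3-pyridyl member, -32.1 kcal/mol. Finally, at the level of the geometries, the barrier in electronic energy above the reactant at its lowest located minimum at B3LYP-D3(BJ)/def2-SVP in the gas phase for the ethyl member, 3.4 kcal/mol, is higher than that for the 3-pyridyl member, 2.3 kcal/mol.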